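`C[C:8](=O)[O:4]/[CH:7]=[C:2](/CC#N)[C:3](C)=[O:1]>>C[C:8](=O)[O:1]/[C:3](C)=[C:2](/CC#N)[CH:7]=[O:4]`

`C[Si](C)(C)O/[C:2](=[CH:7]/[O:4][C:8](C)=O)[C:3](C)=[O:1]>>C[Si](C)(C)O/[C:2]([CH:7]=[O:4])=[C:3](\C)[O:1][C:8](C)=O`

The pair shown is made of two reactions of a single class: from left to right as drawn, a 1,5-shift of an acyl group between the two oxygens of an enol ester of a 1,3-dicarbonyl compound each time.

Both reactions share one reacting frame and one acetyl group. On the left-hand side of each stands an enol ester: the acetyl carbon C8 is bonded to O4, O4 to C7, and C7 carries a hydrogen and a double bond to C2, while C2 is joined to C3, a ketone carbon that bears a methyl group and O1. On the right-hand side of each stands an isomeric enol ester: C8 is bonded to O1, C3 is the enol carbon, and C7 is an aldehyde carbon. O1-C8 is the new bond, and O4-C8 breaks. C3-C2 rises to a double bond, C7-O4 rises to a double bond, O1-C3 drops to a single bond, and C2-C7 drops to a single bond. The one changed group is the substituent on C2: the cyanomethyl member carries a cyanomethyl group, joined through its methylene carbon, and the trimethylsiloxy member a trimethylsiloxy group, joined through its oxygen. On both sides of each reaction, this group sits directly on C2, an atom whose bonds to C3 and C7 change.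

The four numbers rest on the structures optimised in the gas phase; the level B3LYP-D3(BJ)/def2-SVP and electronic energy are common to the four reaction energies; either member's reaction energy is a difference between the reactant and the product, each at its lowest located minimum: right-hand side less left-hand side; a difference of 1.0 kcal/mol or less is too close to call; above that, the lower reaction energy is the more negative or less positive one.

The cyanomethyl member has a reaction energy of 3.8 kcal/mol in the gas phase, the trimethylsiloxy member one of 1.1 kcal/mol; the trimethylsiloxy member's reaction energy is the lower of the two, by 2.7 kcal/mol.

The reaction energies in a conductor-like polarizable continuum model of toluene are 3.7 kcal/mol (the cyanomethyl member) and 1.2 kcal/mol (the trimethylsiloxy member), so that the trimethylsiloxy member lies 2.5 kcal/mol lower.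

Run the trimethylsiloxy member's reaction forwards and the cyanomethyl member's backwards, on paper: the energy of that exchange is the trimethylsiloxy member's reaction energy less the cyanomethyl member's.

Putting the conductor-like model of toluene in place of the gas phase shifts the cyanomethyl member's reaction energy by -0.1 kcal/mol and the trimethylsiloxy member's by +0.1 kcal/mol; the difference was -2.7 kcal/mol and becomes -2.5 kcal/mol: a change of 0.2 kcal/mol.

Within the class (292 counted pairs from 222 reactions), a pair's difference changes by a median of 0.2 kcal/mol, against 0.1 kcal/mol for a reaction energy alone, both as sizes; in eight pairs out of ten the change is 0.4 kcal/mol or less; of 76 pairs with a lower member in the gas phase, that member is still the lower in the conductor-like model of toluene in 63, the other one in none, and the call is too close in 13; this pair is part of that count.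

In the case of one more pair from this class, take the difference in the conductor-like model of toluene to be its value in the gas phase: within 0.4 kcal/mol of that value eight times out of ten; of the 76 ranked pairs the ranking survives in 63; in this class one reaction energy alone shifts no more than a difference changes: 0.1 kcal/mol against 0.2 kcal/mol in the median; what is measured is the change of medium, not the error of the continuum model.

Carried over unchanged, this pair's difference would be off by 0.2 kcal/mol, within the 0.4 kcal/mol allowed; in the gas phase as in the conductor-like model of toluene, the lower reaction energy belongs to the trimethylsiloxy member.

How often such an estimate holds was counted on some computed cases of the class; for further cases it may hold less often.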